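Read the drawing before asking for any number: `c1cc(ccc1)N1C(=O)/C(C(C)=N1)=N\Nc1[c:5]c(c(cc1)C(O)=O)OC[CH:4]=[CH2:1]>>c1ccc(N2C(/C(=N\Nc3ccc(c4OC[CH:4][CH2:1][c:5]34)C(=O)O)C(=N2)C)=O)cc1`. C5 is a ring carbon of the benzene ring, it bears no hydrogen, and it carries the unpaired electron. On one side it has the ring carbon that bears the allyl ether oxygen, and on the other the ring carbon that bears the nitrogen substituent. The carboxylic acid group sits on the ring carbon beyond the oxygen-bearing one. From that oxygen a methylene group leads to C4, the inner alkene carbon, and C1 is the terminal methylene end.

As drawn, the step is a six-membered ring closure by an aryl radical on an allyl group.

What has to change? C1-C5 forms, and C1-C4 turns into a single bond. Nothing breaks in the drawing. In the product the unpaired electron stands on C4.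

What has to be known next is the geometry. How close are C1 and C5 at the saddle, and how much has the alkene bond stretched there? The optimised structure shows C1-C5 at 2.30 Å at the saddle, with C1-C4 at 1.35 Å in the transition structure. These lengths mean little alone, so what are the reference values on either side? The calculation shows a C1-C4 length of 1.32 Å at the reactant end and C1-C4 at 1.48 Å in the path's last minimum. Beside them stands C1-C5 at 1.52 Å at the path's product end.

Only now can the energy be asked about: how high is the barrier, and where does the step finish? Here, gas-phase free energy (298 K and 1 atm, low modes treated after Grimme) is meant, measured from the path's first minimum. OrbMol v2 (a neural network potential) gave both energies and geometries. The calculation shows a barrier of 7.1 kcal/mol. For the step as a whole, the computed figure is a reaction energy of -34.9 kcal/mol, from the first minimum to the last. The path was followed from one starting conformer. The potential imitates ωB97M-V/def2-TZVPD.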